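Notes to self on the double hydrogen transfer in `C=C(C)CC(=O)C(C)O`, which ends as `CC(=O)C(=O)CC(C)C`; with labels, `C[C:3](CC(=O)[CH:2](C)[OH:6])=[CH2:4]>>C[CH:3](CC(=O)[C:2](C)=[O:6])[CH3:4]`.

What the drawing says. C2 is a carbinol carbon: it carries a methyl group, the hydrogen H2, the hydroxyl oxygen O6 (which holds H6), and it sits next to a ketone carbonyl. On the other side of that carbonyl comes a methylene group, and then C3, an alkene carbon bearing a methyl group and double-bonded to the terminal methylene C4. So the alcohol end and the alkene end belong to one chain, with the carbonyl and the methylene between them.

Bookkeeping of the bonds. C2-H2 breaks and O6-H6 breaks. C3-H2 forms and C4-H6 forms. C2-O6 rises to a double bond, which leaves two neighbouring carbonyl groups in the product. C3-C4 drops to a single bond, which turns the alkene end into an isobutyl group. At the transition state the reacting atoms C2, H2, C3, C4, H6 and O6 form a ring of six atoms.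

Questions for the walk along the path. Where in the stretch of bond change does the transition state lie? How high is it? Do the two hydrogens move in one stage, and which of the four bonds to hydrogen has come further at the top?

Conventions, stated once: barriers are counted from the minimum at the reactant end of the path; unless something else is named they are given in electronic energy, in the gas phase, at B3LYP-D3(BJ)/def2-SVP; bond orders are Wiberg bond orders in the IAO basis and charges are IAO charges.

Starting at the reactant end, look at how close H2 is to C3 and H6 to C4, and at the state of the two old bonds. 1% into the stretch of the path in which the bonds change, the electronic energy at B3LYP-D3(BJ)/def2-SVP in the gas phase stands at 19.0 kcal/mol above the minimum at the reactant end of the path; C3-H2 is 1.99 Å long (bond order 0.03), C4-H6 is 1.81 Å long (0.08), C2-H2 is 1.11 Å long (0.89), O6-H6 is 0.99 Å long (0.78).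

Next, the location of the top: the transition state lies at 42% of the stretch of the path in which the bonds change. By another yardstick, judged by how far the bond changes have come, the transition state is central. For its height the calculation gives a 45.5 kcal/mol barrier in electronic energy above the minimum at the reactant end of the path at B3LYP-D3(BJ)/def2-SVP in the gas phase. A single point on the same geometry yields a 52.4 kcal/mol barrier in electronic energy above the minimum at the reactant end of the path at ωB97M-V/def2-TZVP//B3LYP-D3(BJ)/def2-SVP in the gas phase.

Now the shape of the path: the path runs in one stage. How do the two transfers compare at the top? For the H6 pair, O6-H6 and C4-H6 are about equally far along at the transition state. Across the two hydrogens, at the transition state, C4-H6 is further along than C3-H2, and O6-H6 is further along than C2-H2 at the transition state.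

The midpoints of the individual bonds are worth keeping too. On the H6 side, O6-H6 reaches half of its change at 38% of the stretch of the path in which the bonds change, and C4-H6 reaches half of its change at 39% of that stretch. On the H2 side, C2-H2 reaches half of its change at 51% of that stretch, and C3-H2 reaches half of its change at 52% of that stretch.

Finally, a point on the product side of the top. The things to check there are what remains of the bonds from H2 to C2 and from H6 to O6, and the lengths of the two new bonds to carbon. 74% into the stretch of the path in which the bonds change, the electronic energy at B3LYP-D3(BJ)/def2-SVP in the gas phase stands at 21.0 kcal/mol above the minimum at the reactant end of the path; C3-H2 is 1.13 Å long (bond order 0.81), C4-H6 is 1.10 Å long (0.88), C2-H2 is 1.70 Å long (0.11), O6-H6 is 1.73 Å long (0.06).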